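`C[C:3](=O)[O:9]/[CH:8]=[CH:4]\[CH:2]=[N:7]\c1cccc(Cl)c1>>C[C:3](=O)[N:7](c1cccc(Cl)c1)/[CH:2]=[CH:4]\[CH:8]=[O:9]`

`C[C:3](=O)[O:9]/[CH:8]=[CH:4]\[CH:2]=[N:7]\C1CCC1>>C[C:3](=O)[N:7](C1CCC1)/[CH:2]=[CH:4]\[CH:8]=[O:9]`

The pair shown is made of two reactions of a single class: each time, from left to right as drawn, a 1,5-shift of an acyl group from oxygen to nitrogen.

Same in the 3-chlorophenyl member and the cyclobutyl member: an acetyl group with its carbonyl carbon C3, a three-carbon chain C2, C4, C8, and a nitrogen, N7, at one end of that chain. Left-hand side of each member: the acetyl group is bonded to O9, and O9 to C8. C8 has a double bond to C4, C4 a single bond to C2, and C2 a double bond to N7. That makes an enol ester at one end of the chain and an imine at the other. Right-hand side of each member: the acetyl group is bonded to N7, giving an amide, and the far end of the chain is an aldehyde, with O9 as its oxygen on C8.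

For both members, N7-C3 forms and O9-C3 breaks. Along the chain, C2-C4 rises to a double bond and C8-O9 rises to a double bond. N7-C2 drops to a single bond, and C4-C8 drops to a single bond.

The one group that changes is the substituent on N7: a benzene ring with a chlorine meta to the ring carbon bonded to N7 in the 3-chlorophenyl member, a four-membered carbon ring in the cyclobutyl member. On both sides it sits directly on N7, an atom whose bonds change. On the left, N7 bears this group and its double bond to C2. On the right, N7 bears this group, C2 and C3.

A difference of 1.0 kcal/mol or less is too close to call; above that, the lower reaction energy is the more negative or less positive one; only the kind of energy changes; level and medium stay B3LYP-D3(BJ)/def2-SVP and the gas phase; the structures of reactants and products were optimised once, at B3LYP-D3(BJ)/def2-SVP, and their harmonic frequencies come from that level too; right-hand side less left-hand side, taken between the reactant and the product, each at its lowest located minimum: that is either member's reaction energy; each free energy is that of ideal gases at 1 atm and 298.15 K.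

Taken in electronic energy, the reaction energy is -1.5 kcal/mol in the 3-chlorophenyl member's case and -4.3 kcal/mol in the cyclobutyl member's; the cyclobutyl member's reaction energy is the lower of the two, by 2.8 kcal/mol.

In free energy the reaction energy of the 3-chlorophenyl member is -0.5 kcal/mol and that of the cyclobutyl member -1.8 kcal/mol: a difference of 1.3 kcal/mol, and the cyclobutyl member lies lower.

Subtracting the 3-chlorophenyl member's reaction energy from the cyclobutyl member's gives the energy of a formal exchange: the cyclobutyl member's reaction forwards, the 3-chlorophenyl member's backwards.

From electronic energy to free energy, +1.0 kcal/mol is the shift of the 3-chlorophenyl member's reaction energy and +2.5 kcal/mol that of the cyclobutyl member's; that takes the difference from -2.8 kcal/mol to -1.3 kcal/mol: a change of 1.5 kcal/mol.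

For 169 counted pairs from 148 reactions of the class, a pair's difference changes by a median of 0.6 kcal/mol, against 1.5 kcal/mol for a reaction energy alone, both as sizes; in eight pairs out of ten the change is 1.1 kcal/mol or less; a lower member is named in electronic energy in 108 pairs; in free energy that member stays lower in 98, gives way in none, and the call is too close in 10; this pair was itself counted for the class.

For a pair of the class that was not counted, the difference in electronic energy is kept as the estimate in free energy, with 1.1 kcal/mol either way covering eight cases out of ten; of the 108 ranked pairs the ranking survives in 98; a difference changes by 0.6 kcal/mol in the median, a reaction energy on its own shifts by 1.5 kcal/mol: at least twice as much; the 1.1 kcal/mol reflects how the differences scatter, not how accurate the harmonic treatment is.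

Held against that rule, this pair's difference changes by 1.5 kcal/mol, outside the rule's 1.1 kcal/mol; and the cyclobutyl member keeps the lower reaction energy from electronic energy to free energy.

How often such an estimate holds was counted on some computed cases of the class; for further cases it may hold less often.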